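What changes when these two molecules react, `C=C[C:7]#[N+:6][O-:2].C/[CH:5]=[N:9]/c1ccccc1>>C=C[C:7]1=[N:6][O:2][C@@H:5](C)[N:9]1c1ccccc1`, and how hard is the step?

Start with the bonds. Two have to form: C7-N9 and O2-C5. Alongside them, N9-C5 drops to a single bond, and C7-N6, drawn triple on the left, is drawn double on the right. As drawn, from left to right, this step is a 1,3-dipolar cycloaddition of a nitrile oxide to an imine. Partner A is `C=C[C:7]#[N+:6][O-:2]`, which bears O2, N6 and C7, and partner B is `C/[CH:5]=[N:9]/c1ccccc1`, which bears C5 and N9. Now look at what stands on the reacting atoms: a vinyl group on C7, a methyl group on C5 and a phenyl group on N9. The new ring holds five atoms: C7, N6, O2, C5 and N9.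

A drawing leaves several things open. Do the two new bonds arrive in a single stage or in separate stages? Where on the way to the product does the saddle point lie? Which partner hands electrons to the other, and what does each pay to bend into shape? For these we turn to the calculation.

The path has a single stage, and the saddle point is early. The optimised structure there has C7-N9 at 2.01 Å and O2-C5 at 2.42 Å at the transition state. Compare the product end, with C7-N9 at 1.40 Å at the product end of the path and O2-C5 at 1.44 Å.

To put a figure on each bond's progress, we need a scale: the bond orders are of Wiberg's kind, in the IAO basis and the charges are IAO charges, at B3LYP-D3(BJ)/def2-SVP. C7-N9 has made 32% of its change in bond order at the transition state, and O2-C5 has made 18% of its change in bond order. Along the path C7-N9 changes before O2-C5. Of the bonds already present in the reactants, the saddle point has a C7-N6 bond order of 2.02 at the transition state and an N9-C5 bond order of 1.66.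

Which way does charge move? Partner B has given up 0.11 e of charge at the transition state, and partner A has taken up 0.11 e of charge at the transition state.

How high is the climb? The level is ωB97M-V/def2-TZVP//B3LYP-D3(BJ)/def2-SVP in the gas phase and the energies are given in electronic energy, unless something else is named; a barrier is counted from the separated molecules. The calculation gives a 7.9 kcal/mol barrier in electronic energy above the separated molecules at ωB97M-V/def2-TZVP//B3LYP-D3(BJ)/def2-SVP in the gas phase.

What does bending each partner cost? The electronic distortion energy of partner A at B3LYP-D3(BJ)/def2-SVP in the gas phase, 21.7 kcal/mol, is larger than that of partner B, 1.8 kcal/mol. Next to those costs stands an electronic interaction energy of -19.7 kcal/mol between the two distorted partners at the transition state at B3LYP-D3(BJ)/def2-SVP in the gas phase.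

And where does the step end? Its end point carries a reaction energy in electronic energy between the separate, relaxed molecules of the two sides at ωB97M-V/def2-TZVP//B3LYP-D3(BJ)/def2-SVP in the gas phase that comes to -44.7 kcal/mol.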